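A: Start from the drawing: `C[SiH2:5][CH2:9][C@H:3](c1ccc(Br)cc1)[F:8]>>C[SiH2:5][F:8].Brc1ccc([CH:3]=[CH2:9])cc1`. Si5 carries a methyl group and two hydrogens, and it is bound to the methylene carbon C9. Next door, C3 bears F8, one hydrogen and a bromophenyl ring.

B: Which bonds have to change?

A: Si5-F8 forms, while Si5-C9 breaks and C3-F8 breaks. C9-C3 rises to a double bond in the alkene on the right.

A: The step drawn here, read from left to right, is a four-centre beta-elimination of a 2-substituted ethylsilane.

B: What would one expect from the structures for the energy of the reaction?

A: The forecaster reasoned that the silicon-fluorine bond would be much stronger than the silicon-carbon bond lost. It argued that the new carbon-carbon pi bond should partly repay the broken carbon-fluorine bond. It expected conjugation with the bromophenyl ring to add further stabilization, and it concluded that the step should be clearly exothermic.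

B: And the climb to the saddle point?

A: The forecaster thought the awkward cyclic transition state would set the barrier. It expected cationic character at C3, and it reasoned that the aryl ring and the silicon should both stabilize that character.

B: So how high does the path go?

A: The level is ωB97M-V/def2-TZVP//B3LYP-D3(BJ)/def2-SVP in the gas phase, the energies are given in electronic energy and a barrier is counted from the reactant at its lowest located minimum, unless something else is named. The calculation arrives at a barrier of 31.7 kcal/mol in electronic energy above the reactant at its lowest located minimum at ωB97M-V/def2-TZVP//B3LYP-D3(BJ)/def2-SVP in the gas phase. On the height of the climb, the blind forecast of 31.0 kcal/mol for the barrier in electronic energy above the reactant at its lowest located minimum at ωB97M-V/def2-TZVP//B3LYP-D3(BJ)/def2-SVP in the gas phase was 0.7 kcal/mol too low, which counts as a hit.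

B: Where else can the count start?

A: The path has its own end to count from, and there we find a barrier of 30.0 kcal/mol in electronic energy above the minimum at the reactant end of the path at ωB97M-V/def2-TZVP//B3LYP-D3(BJ)/def2-SVP in the gas phase.

B: What happens when the method changes and the structures stay?

A: Keeping the structures of the saddle point and of the minima on both sides as B3LYP-D3(BJ)/def2-SVP gave them, the barrier in electronic energy above the reactant at its lowest located minimum in the gas phase is 31.8 kcal/mol at B3LYP-D3(BJ)/def2-SVP, 29.4 kcal/mol at B3LYP/6-31G(d), 30.6 kcal/mol at B3LYP-D3(BJ)/6-31G(d), 37.7 kcal/mol at M06-2X/6-31G(d) and 31.7 kcal/mol at ωB97M-V/def2-TZVP.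

B: And set against the method that made the geometries?

A: In electronic energy in the gas phase, the change from B3LYP-D3(BJ)/def2-SVP to B3LYP/6-31G(d)//B3LYP-D3(BJ)/def2-SVP lowers the barrier, counted from the reactant at its lowest located minimum, by 2.4 kcal/mol. Next, in electronic energy in the gas phase, the change from B3LYP-D3(BJ)/def2-SVP to B3LYP-D3(BJ)/6-31G(d)//B3LYP-D3(BJ)/def2-SVP lowers the barrier, counted from the reactant at its lowest located minimum, by 1.2 kcal/mol.

B: The third one?

A: In electronic energy in the gas phase, the change from B3LYP-D3(BJ)/def2-SVP to M06-2X/6-31G(d)//B3LYP-D3(BJ)/def2-SVP raises the barrier, counted from the reactant at its lowest located minimum, by 5.9 kcal/mol.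

B: What does a surrounding continuum do to the same saddle point?

A: The barrier, counted from the reactant at its lowest located minimum, falls by 3.5 kcal/mol on the way from the gas phase into a conductor-like polarizable continuum model of acetonitrile, at B3LYP-D3(BJ)/def2-SVP, in electronic energy, and the barrier, counted from the reactant at its lowest located minimum, falls by 4.1 kcal/mol on the way from the gas phase into the SMD (solvation model based on density) continuum model of acetonitrile, at B3LYP-D3(BJ)/def2-SVP, in electronic energy. Then comes the other medium. The barrier, counted from the reactant at its lowest located minimum, falls by 1.9 kcal/mol on the way from the gas phase into a conductor-like polarizable continuum model of toluene, at B3LYP-D3(BJ)/def2-SVP, in electronic energy, and the barrier, counted from the reactant at its lowest located minimum, falls by 1.9 kcal/mol on the way from the gas phase into the SMD (solvation model based on density) continuum model of toluene, at B3LYP-D3(BJ)/def2-SVP, in electronic energy.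

B: Where does the step lead?

A: The path shows a reaction energy that comes to -21.0 kcal/mol in electronic energy between the minima at the two ends of the path at ωB97M-V/def2-TZVP//B3LYP-D3(BJ)/def2-SVP in the gas phase. The geometry search itself shows a reaction energy that comes to -18.5 kcal/mol in electronic energy between the minima at the two ends of the path at B3LYP-D3(BJ)/def2-SVP in the gas phase. Next comes a reaction energy that comes to -15.2 kcal/mol in electronic energy between the separate, relaxed molecules of the two sides at ωB97M-V/def2-TZVP//B3LYP-D3(BJ)/def2-SVP in the gas phase. The blind forecast of -22.0 kcal/mol for the reaction energy in electronic energy between the separate, relaxed molecules of the two sides at ωB97M-V/def2-TZVP//B3LYP-D3(BJ)/def2-SVP in the gas phase was 6.8 kcal/mol too low.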